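Two bonds have to form and one has to break in this reaction: `c1cc(ccc1-c1c(-c2ccc(S(C)(=O)=O)cc2)c(on1)[CH:9]=[O:10])F.O=C([C@H]1[N:3](CCC1)[C:6]1=[CH:2]CCCC1)[OH:4]>>[C:6]1(=[N+:3]2/[C@@H](CCC2)C([O-:4])=O)/CCCC[C@H:2]1[C@@H:9](c1onc(c1-c1ccc(S(C)(=O)=O)cc1)-c1ccc(F)cc1)[OH:10]`. The new bonds are C9-C2 and O10-H4, and the one that breaks is H4-O4. The step is an addition of a proline enamine to an aldehyde.

What sits on these atoms? C9 is the aldehyde carbon of the substrate, and O10 is its oxygen. That aldehyde group stands on a five-membered ring with a nitrogen and an oxygen side by side. The ring carbon next to it carries a phenyl ring with a methylsulfonyl group in the para position, and the carbon beyond that carries a fluorophenyl ring.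

Now look at the partner. The cyclohexanone proline enamine holds a six-membered carbon ring and a five-membered ring with one nitrogen. C2 and C6 are the two carbons of its double bond. C2 bears one hydrogen, and C6 bears N3, the ring nitrogen of the proline part. H4 sits on O4, in the carboxylic acid group of that proline part. So the enamine supplies C2 and H4, and the substrate supplies C9 and O10.

What else must change? Read the product. C6-C2 becomes a single bond, N3-C6 turns into a double bond, and C9-O10 drops to a single bond. The product is drawn with N3 positive and O4 negative, and C9 bears a hydroxyl group made of O10 and the former H4.

That leaves you two questions. How far apart are the reacting atoms at the saddle point? And does H4 sit with O4 there, or with O10?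

The transition state shows lengths of 2.01 Å for C9-C2 and 1.55 Å for O10-H4 and 1.02 Å for H4-O4 at the saddle. And H4? O10-H4 at the saddle, 1.55 Å, is longer than H4-O4, 1.02 Å. Now set the outer pictures beside these numbers. On one side you have an H4-O4 length of 0.98 Å at the path's start. On the other you have C9-C2 of length 1.57 Å at the product end and an O10-H4 distance of 1.00 Å at the product end.

Distances are one measure, so what about the bonds themselves? For what comes next, the bond orders are of Wiberg's kind, computed with GFN2-xTB. The two forming bonds show a bond order of 0.42 for C9-C2 at the transition state and a bond order of 0.13 for O10-H4. The breaking bond shows a bond order of 0.71 for H4-O4. In the enamine part you find a bond order of 1.31 for C6-C2 and a bond order of 1.40 for N3-C6. In the aldehyde part you find a bond order of 1.45 for C9-O10.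

How high is the step, and where does it finish? Both energies and geometries were taken from OrbMol v2, a neural network potential. The zero is the complex of the two partners, with gas-phase free energy (298 K, 1 atm, low modes after Grimme), where nothing else is named. In the calculation this step has an 8.8 kcal/mol barrier. Its computed balance is a -0.7 kcal/mol reaction energy, between the path's two minima. One starting conformer stands behind the barrier. The potential imitates ωB97M-V in def2-TZVPD. The energy of the saddle point was lowered by three tenths of a kcal/mol, to match DFT on like steps.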